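In `CC[C@:2]1(C(F)(F)F)[CH2:5][C:3](=O)[O:9]1>>CC[C:2](C(F)(F)F)=[CH2:5].O=[C:3]=[O:9]`, the bonds that have to break are C5-C3 and C2-O9. As drawn, from left to right, this step is a loss of carbon dioxide from a beta-lactone ([2+2] cycloreversion to an alkene). The reactant is a single molecule with a four-membered ring made up of C2, C5, C3 and O9. C2 is a stereocentre and carries no hydrogen: its four bonds go to the ring atoms C5 and O9, to an ethyl group and to a trifluoromethyl group. C5 is the methylene carbon of the ring, with two hydrogens, and it stands between C2 and C3. C3 is the carbonyl carbon of the cyclic ester group, doubly bonded to an oxygen outside the ring and singly bonded to C5 and O9. O9 is the ring oxygen, which joins C3 to C2. The two bonds that break share no atom: C5-C3 is a carbon-carbon bond between the methylene carbon and the carbonyl carbon, and C2-O9 is a carbon-oxygen bond between the substituted carbon and the ring oxygen. The other two ring bonds remain and also share no atom: C5-C2 rises to a double bond, and O9-C3 rises to a double bond. The carbonyl bond outside the ring is drawn double on both sides. No bond of the ethyl group or the trifluoromethyl group changes. The ring opens into two molecules. One is the alkene `[CH2:5]=[C:2](CC)C(F)(F)F`, in which C2 now bears both groups and C5 is a methylene end. The other is carbon dioxide, `O=[C:3]=[O:9]`, in which C3 now bears two double bonds to oxygen, one of them to O9. Gas phase, electronic energies, barriers from the reactant at its lowest located minimum; the geometries come from B3LYP-D3(BJ)/def2-SVP. At B3LYP/def2-SVP this step's barrier is 40.0 kcal/mol, at B3LYP-D3(BJ)/def2-SVP 39.3 kcal/mol: a move by -0.7 kcal/mol. Among the 166 steps of its class computed alike the median move is -0.8 kcal/mol; between -1.3 kcal/mol and -0.5 kcal/mol lie eight of ten: this step lies inside that span. For a next step of this class computed alike: add the class's median to the barrier at B3LYP/def2-SVP and allow for 0.5 kcal/mol: so near the sum came to the barrier at B3LYP-D3(BJ)/def2-SVP in eight of ten or more of these steps. On this step itself 40.0 kcal/mol with the median added gives 39.2 kcal/mol, 0.1 kcal/mol from the 39.3 kcal/mol at B3LYP-D3(BJ)/def2-SVP: within that allowance.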